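Which groups sit at the reacting atoms? In the alkyne `CC(=O)c1ccc([C:2]#[C:1]C)cc1`, C1 bears a methyl group and C2 bears a benzene ring, which carries an acetyl group at the para position. In the diazo compound `[CH2:4]=[N+:8]=[N-:7]`, C4 is a methylene end bonded to N8, the central nitrogen with the formal positive charge, and N7 is the terminal nitrogen with the formal negative charge. The whole step as drawn is `[CH2:4]=[N+:8]=[N-:7].CC(=O)c1ccc([C:2]#[C:1]C)cc1>>CC(=O)c1ccc([C:2]2=[C:1](C)[CH2:4][N:8]=[N:7]2)cc1`.

As drawn, from left to right, this step is a 1,3-dipolar cycloaddition of a diazo compound to an alkyne.

Which atoms of the one molecule meet which atoms of the other? The methylene carbon C4 meets the methyl-bearing carbon C1, and the terminal nitrogen N7 meets the aryl-bearing carbon C2. Two bonds form, C4-C1 and N7-C2, one at each end of the diazo chain.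

What becomes of the bonds already there? C4-N8, double as drawn in the diazo compound, drops to a single bond. C1-C2, triple as drawn in the alkyne, drops to a double bond.

What is new in the product? `CC(=O)c1ccc([C:2]2=[C:1](C)[CH2:4][N:8]=[N:7]2)cc1` holds a five-membered ring with two adjacent nitrogens. In it C4 is a ring methylene between C1 and N8, and N7 and N8 carry no formal charge; C1 bears the methyl group and C2 the aryl group on the ring's carbon-carbon double bond.

Counted from the complex of the two partners: electronic energies, gas phase, geometries from B3LYP-D3(BJ)/def2-SVP throughout. The barrier of this step: 19.6 kcal/mol at B3LYP-D3(BJ)/def2-SVP; 20.4 kcal/mol at B3LYP-D3(BJ)/def2-TZVP; the move, +0.8 kcal/mol. The class's own record, 54 steps computed alike: a median move of +0.7 kcal/mol, eight of ten from 0.0 kcal/mol to +1.2 kcal/mol: this step lies inside that span. For a next step computed alike, put the B3LYP-D3(BJ)/def2-TZVP barrier at the B3LYP-D3(BJ)/def2-SVP barrier plus the class's median, allowance 0.7 kcal/mol: in the class itself that held for eight of ten or more of the steps. By themselves this step's two barriers differ by 0.8 kcal/mol; the class's median added gives a sum of 20.3 kcal/mol, 0.1 kcal/mol away: within the allowance. This step is not among the 54 steps counted.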